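In `CC(C)(C)Oc1cn[c:2]([N:7]=[N+:9]=[N-:5])[n:1]c1>>CC(C)(C)Oc1cn[c:2]2[n:7][n:9][n:5][n:1]2c1`, one bond has to be made, N1-N5, and none is drawn as broken. C2 of the six-membered ring carries the chain N7, N9, N5 and stands between two ring nitrogens, one of which is N1. N5, the terminal atom of the chain, bears a formal negative charge, and N9 bears a formal positive one. The new bond ties this terminal atom to the ring nitrogen next to C2, so a second ring closes. The product carries a five-membered ring of four nitrogens and one carbon, fused to the six-membered ring. C2-N7, single as drawn in the reactant, gains double-bond character in the new ring. The tert-butoxy group takes no part in the change as drawn. As drawn, from left to right, this step is an azide-tetrazole ring closure.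

How high is the barrier to this closure? From which point is it counted, and how does the number respond when the level of theory or the medium is changed? Here the level is ωB97M-V/def2-TZVP//B3LYP-D3(BJ)/def2-SVP in the gas phase, energies are told in electronic energy and a barrier is measured from the reactant at its lowest located minimum, save where something else is named. The closure of N1-N5 has a barrier of 24.2 kcal/mol in electronic energy above the reactant at its lowest located minimum at ωB97M-V/def2-TZVP//B3LYP-D3(BJ)/def2-SVP in the gas phase.

The starting point comes next. The reactant side holds one molecule, so there are no separated partners to count from. The minimum at the reactant end of the path is a starting point of its own, and the same saddle point has a barrier of 24.2 kcal/mol in electronic energy above the minimum at the reactant end of the path at ωB97M-V/def2-TZVP//B3LYP-D3(BJ)/def2-SVP in the gas phase.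

Now the level of theory. One set of structures, the saddle point and the minima on both sides as optimised at B3LYP-D3(BJ)/def2-SVP, gives a barrier in electronic energy above the reactant at its lowest located minimum in the gas phase of 24.9 kcal/mol at B3LYP-D3(BJ)/def2-SVP, 24.1 kcal/mol at PBE0-D3(BJ)/def2-TZVP, 26.0 kcal/mol at ωB97X-D/def2-TZVP and 24.2 kcal/mol at ωB97M-V/def2-TZVP. One of these values can be set beside that of the level used for the geometry. Set against B3LYP-D3(BJ)/def2-SVP, PBE0-D3(BJ)/def2-TZVP//B3LYP-D3(BJ)/def2-SVP moves the barrier, counted from the reactant at its lowest located minimum, by 0.8 kcal/mol: the two values count as about the same; both barriers are in electronic energy in the gas phase.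

What does a continuum medium do to the barrier? Two models were applied for each of two solvents. For the polar nitrile, at B3LYP-D3(BJ)/def2-SVP, in electronic energy, a conductor-like polarizable continuum model of acetonitrile in place of the gas phase lowers the barrier, counted from the reactant at its lowest located minimum, by 2.1 kcal/mol. With the second model for that solvent, at B3LYP-D3(BJ)/def2-SVP, in electronic energy, the SMD (solvation model based on density) continuum model of acetonitrile in place of the gas phase lowers the barrier, counted from the reactant at its lowest located minimum, by 3.0 kcal/mol. The aromatic hydrocarbon solvent receives the same two treatments. With the first model, at B3LYP-D3(BJ)/def2-SVP, in electronic energy, a conductor-like polarizable continuum model of toluene in place of the gas phase lowers the barrier, counted from the reactant at its lowest located minimum, by 1.1 kcal/mol. With the second, at B3LYP-D3(BJ)/def2-SVP, in electronic energy, the SMD (solvation model based on density) continuum model of toluene in place of the gas phase lowers the barrier, counted from the reactant at its lowest located minimum, by 1.7 kcal/mol.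

Where does the step lead? The closure has a 6.0 kcal/mol reaction energy in electronic energy between the minima at the two ends of the path at B3LYP-D3(BJ)/def2-SVP in the gas phase. It also has a 0.7 kcal/mol reaction energy in electronic energy between the minima at the two ends of the path at ωB97M-V/def2-TZVP//B3LYP-D3(BJ)/def2-SVP in the gas phase.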